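How high is the barrier of this ring closure, and when several numbers are quoted for it, which one is the barrier?

Start with the drawing: `C[C:3]#[N+:5][CH-:1][C:6](Cc1ccccc1)=[CH2:7]>>C[C:3]1=[N:5][CH:1]=[C:6](Cc2ccccc2)[CH2:7]1`. On the left, C3 carries a methyl group and is joined to N5 by a triple bond. N5 bears the formal positive charge and is bonded to C1, a carbon with one hydrogen and the formal negative charge. C1 is attached to C6, which carries a benzyl group and a double bond to the terminal methylene carbon C7. The two ends of this chain are C3 and C7, and the drawing joins them: C3-C7 forms. C1-C6 rises to a double bond, C6-C7 drops to a single bond, and C3-N5 is drawn triple on the left and double on the right. The product holds a five-membered ring.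

As drawn, from left to right, this step is a 1,5-electrocyclisation of a C-vinyl nitrile ylide.

Now the open questions. How high is the saddle point between these two structures? Does that height hold still from one kind of energy to the next? From which point on the path does the count start?

Take the plainest case. What follows is electronic energy at ωB97M-V/def2-TZVP on geometries from B3LYP-D3(BJ)/def2-SVP in the gas phase wherever nothing else is named, with each barrier counted from the reactant at its lowest located minimum. The ring closure then faces a 10.9 kcal/mol barrier in electronic energy above the reactant at its lowest located minimum at ωB97M-V/def2-TZVP//B3LYP-D3(BJ)/def2-SVP in the gas phase.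

Now go from one kind of energy to the next. The first correction brings a 10.5 kcal/mol barrier in electronic energy with zero-point energy above the reactant at its lowest located minimum at ωB97M-V/def2-TZVP//B3LYP-D3(BJ)/def2-SVP in the gas phase. The second brings a 9.9 kcal/mol barrier in enthalpy above the reactant at its lowest located minimum at ωB97M-V/def2-TZVP//B3LYP-D3(BJ)/def2-SVP in the gas phase. Going from electronic energy to enthalpy at B3LYP-D3(BJ)/def2-SVP in the gas phase moves the barrier, counted from the reactant at its lowest located minimum, by 1.0 kcal/mol, which counts as about the same. The third brings a 10.8 kcal/mol barrier in free energy (harmonic, 1 atm) above the reactant at its lowest located minimum at ωB97M-V/def2-TZVP//B3LYP-D3(BJ)/def2-SVP in the gas phase.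

The treatment of low modes after Grimme gives each vibration an entropy between that of a harmonic oscillator and that of a free rotor, nearer the rotor the softer the vibration, while zero-point energy and enthalpy stay harmonic. That treatment brings a 10.9 kcal/mol barrier in free energy (low modes after Grimme, 1 atm) above the reactant at its lowest located minimum at ωB97M-V/def2-TZVP//B3LYP-D3(BJ)/def2-SVP in the gas phase.

The standard state comes next, and each treatment of the modes has its own value there. The harmonic one shows a 10.8 kcal/mol barrier in free energy (harmonic, 1 M) above the reactant at its lowest located minimum at ωB97M-V/def2-TZVP//B3LYP-D3(BJ)/def2-SVP in the gas phase. The one after Grimme shows a 10.9 kcal/mol barrier in free energy (low modes after Grimme, 1 M) above the reactant at its lowest located minimum at ωB97M-V/def2-TZVP//B3LYP-D3(BJ)/def2-SVP in the gas phase.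

Up to here, every count has started from the reactant at its lowest located minimum. The path itself begins at a minimum of its own. Counted from there, the climb comes out as a 10.2 kcal/mol barrier in electronic energy above the minimum at the reactant end of the path at ωB97M-V/def2-TZVP//B3LYP-D3(BJ)/def2-SVP in the gas phase.

Where does the step lead? The step has a reaction energy of -41.4 kcal/mol in electronic energy between the minima at the two ends of the path at B3LYP-D3(BJ)/def2-SVP in the gas phase. The closure has a reaction energy of -50.4 kcal/mol in electronic energy between the minima at the two ends of the path at ωB97M-V/def2-TZVP//B3LYP-D3(BJ)/def2-SVP in the gas phase.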